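`C/[N:6]=[CH:4]/[CH:1]=[C:9](/c1ccccc1Cl)[O:2][C:5](C)=O>>C[N:6](/[CH:4]=[CH:1]\[C:9](c1ccccc1Cl)=[O:2])[C:5](C)=O`

`C/[N:6]=[CH:4]/[CH:1]=[C:9](/c1cccc(F)c1)[O:2][C:5](C)=O>>C[N:6](/[CH:4]=[CH:1]\[C:9](c1cccc(F)c1)=[O:2])[C:5](C)=O`

The pair shown is made of two reactions of a single class: from left to right as drawn, a 1,5-shift of an acyl group from oxygen to nitrogen each time.

The single change between the two structures lies in the aryl group on C9: a phenyl ring that bears chlorine in the 2-chlorophenyl member and fluorine in the 3-fluorophenyl member. On the left-hand side of both reactions stands an open chain: N6 carries a methyl group and is double-bonded to C4, C4 is singly bonded to C1, and C1 is double-bonded to C9. C9 carries the aryl group and O2, and O2 carries the acetyl group through its carbonyl carbon C5. The left-hand molecule is thus an imine and an enol ester in one chain. On the right-hand side, the acetyl group stands on N6, which is an amide nitrogen, and C9 is the carbonyl carbon of an aryl ketone. The right-hand side has N6-C5 as a new bond, and O2-C5 is lost. C4-C1 rises to a double bond, and C9-O2 rises to a double bond. N6-C4 drops to a single bond, and C1-C9 drops to a single bond. On each side the aryl group sits directly on C9, an atom whose bonds change. The chlorine of the 2-chlorophenyl member stands on a ring carbon adjacent to the one bonded to C9, three bonds from C9. The fluorine of the 3-fluorophenyl member stands four bonds from C9, with one ring carbon between its own and the one bonded to C9.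

At neither level is a structure relaxed again: reactants and products stand as optimised at B3LYP-D3(BJ)/def2-SVP; right-hand side less left-hand side, taken between the reactant and the product, each at its lowest located minimum: that is either member's reaction energy; neither the kind of energy nor the medium changes: each number is an electronic reaction energy in the gas phase; reaction energies are ranked with their signs, the more negative being the lower, and not ranked at 1.0 kcal/mol or less apart.

At B3LYP/def2-SVP, -10.2 kcal/mol is computed as the reaction energy of the 2-chlorophenyl member, -11.1 kcal/mol as that of the 3-fluorophenyl member; the two differ by 0.9 kcal/mol: too close to call.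

Taken at B3LYP-D3(BJ)/def2-SVP, the reaction energy is -11.3 kcal/mol in the 2-chlorophenyl member's case and -12.4 kcal/mol in the 3-fluorophenyl member's; the two differ by 1.1 kcal/mol, with the 3-fluorophenyl member the lower.

The 3-fluorophenyl member's reaction energy less the 2-chlorophenyl member's equals the energy of an exchange on paper, in which the 3-fluorophenyl member's reaction runs forwards and the 2-chlorophenyl member's backwards.

The step from B3LYP/def2-SVP to B3LYP-D3(BJ)/def2-SVP changes the reaction energy of the 2-chlorophenyl member by -1.1 kcal/mol and that of the 3-fluorophenyl member by -1.3 kcal/mol: the difference goes from -0.9 kcal/mol to -1.1 kcal/mol, a change of 0.2 kcal/mol.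

The count for this class covers 170 pairs built from 149 reactions: a pair's difference changes by a median of 0.6 kcal/mol, against 2.9 kcal/mol for a reaction energy alone, both as sizes; in eight pairs out of ten the change is 2.2 kcal/mol or less; a lower member is named at B3LYP/def2-SVP in 112 pairs; at B3LYP-D3(BJ)/def2-SVP that member stays lower in 101, gives way in none, and the call is too close in 11; this pair was itself counted.

In the case of one more pair from this class, estimate the difference at B3LYP-D3(BJ)/def2-SVP by the one at B3LYP/def2-SVP; eight times out of ten the two lie within 2.2 kcal/mol; the lower member stays the lower in 101 of 112 pairs that can be ranked; for a single reaction energy the median shift is 2.9 kcal/mol, two times the difference's 0.6 kcal/mol or more; the counts compare one setting with the other and give no verdict on either level.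

Held against that rule, this pair's difference changes by 0.2 kcal/mol, within the rule's 2.2 kcal/mol; at B3LYP/def2-SVP no lower member can be named, while at B3LYP-D3(BJ)/def2-SVP the 3-fluorophenyl member lies lower.

How often such an estimate holds was counted on some computed cases of the class; for further cases it may hold less often.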